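`C[C:9](=[CH2:6])[C-:3](c1c(F)c(F)c(F)c(F)c1F)[N+:7](C)=[CH2:8]`

Let us start with what both reactions share. Each begins as an open chain with the same reacting skeleton: C3 carries the formal negative charge, and N7 carries the formal positive charge, a methyl group and a double bond to the methylene end C8. C3 is also bonded to C9, and C9 has a methyl group and a double bond to the methylene end C6. On the board, the pentafluorophenyl member is `C[C:9](=[CH2:6])[C-:3](c1c(F)c(F)c(F)c(F)c1F)[N+:7](C)=[CH2:8]>>C[C:9]1=[C:3](c2c(F)c(F)c(F)c(F)c2F)[N:7](C)[CH2:8][CH2:6]1`, and the propyl member is `CCC[C-:3]([C:9](C)=[CH2:6])[N+:7](C)=[CH2:8]>>CCC[C:3]1=[C:9](C)[CH2:6][CH2:8][N:7]1C`.

We read the same changes off both drawings. C8-C6 forms, N7-C8 drops to a single bond, C9-C6 drops to a single bond, and C3-C9 rises to a double bond. Each drawn product has a five-membered ring.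

One thing differs, and that is the group on C3. In one member it is a straight chain of three carbons; in the other it is a benzene ring with five fluorines, bonded to C3 through its remaining ring carbon. C3 stands outside the new bond C8-C6, yet it is bonded to N7 and C9, the neighbours of the two carbons that join. C3 is also an end of C3-C9, which rises to a double bond.

So we have some questions to put. What does swapping this group do to the barrier? What happens at C8 and C6 at the transition state? Where does each step end?

Here the level is ωB97M-V/def2-TZVP//B3LYP-D3(BJ)/def2-SVP in the gas phase, energies are told in electronic energy and a barrier is measured from the reactant at its lowest located minimum, save where something else is named. Going from the propyl member to the pentafluorophenyl member raises the barrier in electronic energy above the reactant at its lowest located minimum at ωB97M-V/def2-TZVP//B3LYP-D3(BJ)/def2-SVP in the gas phase by 1.5 kcal/mol, from 8.2 kcal/mol to 9.7 kcal/mol.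

Now let us look at the two transition states, each in turn. By bond order is meant the Wiberg bond order in the IAO basis, by charge the IAO charge, at B3LYP-D3(BJ)/def2-SVP. Where on the path does each one stand? The transition state is early in both members.

N7 links C3 to C8. The atom to ask about next is C8, one end of the forming bond. What charge does it carry in each member? The charge on C8 at the transition state of the propyl member, -0.27 e, is more negative than that at the transition state of the pentafluorophenyl member, -0.24 e.

At the other end of the forming bond stands C6, joined to C3 through C9. For this atom, the charge on C6 at the transition state of the propyl member, -0.36 e, and that at the transition state of the pentafluorophenyl member, -0.36 e, are about the same.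

Now we follow both paths down to the ring. Where does each one finish? The reaction energy in electronic energy between the reactant and the product, each at its lowest located minimum at ωB97M-V/def2-TZVP//B3LYP-D3(BJ)/def2-SVP in the gas phase for the propyl member, -51.8 kcal/mol, is lower than that for the pentafluorophenyl member, -47.6 kcal/mol.

To close on the barriers, the barrier in electronic energy above the reactant at its lowest located minimum at B3LYP-D3(BJ)/def2-SVP in the gas phase for the propyl member, 8.8 kcal/mol, is lower than that for the pentafluorophenyl member, 11.2 kcal/mol.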